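The forecaster in this case had the structures, the bonds that change, the level, the medium and the question asked; it had no number from the calculation. The reaction as drawn is `CS(=O)(=O)[C:2]([CH:5]=[CH2:4])=[CH2:6].Fc1cccc([CH:1]=[O:7])c1>>CS(=O)(=O)[C:2]1=[CH:5][CH2:4][O:7][C@H:1](c2cccc(F)c2)[CH2:6]1`. As drawn, from left to right, this step is a hetero-Diels-Alder reaction of a diene with a heterodienophile. Partner A is `[CH2:4]=[CH:5][C:2](=[CH2:6])S(C)(=O)=O`, which bears C2, C4, C5 and C6, and partner B is `[O:7]=[CH:1]c1cccc(F)c1`, which bears C1 and O7.

The drawing alone settles a good deal. The methylsulfonyl group stands on C2, which also carries C6 as a methylene end and C5 as the start of a vinyl arm ending in C4. The aldehyde carbon C1 bears the fluorophenyl ring and is double-bonded to O7. Two bonds form, C6-C1 and C4-O7, and a six-membered ring holding O7 closes. In the drawn product C2-C5 rises to a double bond, while C6-C2, C5-C4 and C1-O7 each drop to a single bond. The path examined is endo, and at its transition state the reacting atoms form a ring of six atoms.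

The forecaster reasoned that the sulfonyl group would drain electron density from the diene. It reasoned that the aldehyde carbonyl would be a poor dienophile for such a diene. It judged that neither partner would be activated for the other. The forecaster concluded that the barrier would reflect this mismatch in an uncatalysed step in the gas phase. For the geometry, the forecaster reasoned that C1 would be the most electrophilic site. It reasoned that the sulfonyl group would enlarge the orbital coefficient at C6. It concluded that C6-C1 should be the shorter forming bond at the saddle point, and that C4-O7 should be noticeably longer. The forecaster judged that both bonds would still be long compared with their final values, and it concluded that the transition state would be central.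

The geometry comes first. The optimised saddle point has a C6-C1 distance of 2.14 Å at the transition state. The forecast of 2.10 Å for C6-C1 turned out 0.04 Å too short, which counts as a hit. For the other forming bond, the same structure shows a C4-O7 distance of 1.89 Å. The forecast of 2.40 Å for C4-O7 turned out 0.51 Å too long. In the closed ring the path ends with a C6-C1 distance of 1.53 Å at the product end of the path and a C4-O7 distance of 1.41 Å.

Bond orders are Wiberg bond orders in the IAO basis and charges are IAO charges, at B3LYP-D3(BJ)/def2-SVP. How far have the bonds come at the saddle point? The forming bonds show a C6-C1 bond order of 0.41 at the transition state and a C4-O7 bond order of 0.46. The three bonds drawn double in the reactants carry a C6-C2 bond order of 1.41, a C5-C4 bond order of 1.38 and a C1-O7 bond order of 1.39. C2-C5, drawn single there, carries a C2-C5 bond order of 1.43. In terms of progress, C6-C1 stands at 42% of its change in bond order, and C4-O7 stands at 46% of its change in bond order. The two forming bonds have made 44% of their change in bond order on average. The blind forecast that the transition state would be central holds: the saddle point is central. Along the path the bonds change in one stage, and C4-O7 and C6-C1 are about equally far along at the transition state.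

Now the energies: what follows is electronic energy at ωB97X-D/def2-TZVP on geometries from B3LYP-D3(BJ)/def2-SVP in the gas phase, with each barrier counted from the separated molecules, wherever nothing else is named. The step as a whole comes to a -26.6 kcal/mol reaction energy between the separate, relaxed molecules of the two sides, in electronic energy at ωB97X-D/def2-TZVP//B3LYP-D3(BJ)/def2-SVP in the gas phase. Split by partner, the 28.4 kcal/mol of electronic energy to distort partner A, the 11.2 kcal/mol of electronic energy to distort partner B and the electronic interaction energy of -23.6 kcal/mol between them add up to the barrier of 16.0 kcal/mol in electronic energy above the separated molecules at B3LYP-D3(BJ)/def2-SVP in the gas phase. In the frontier orbitals, the gap from the HOMO of partner A to the LUMO of partner B at B3LYP-D3(BJ)/def2-SVP, 5.2 eV, is smaller than the gap from the HOMO of partner B to the LUMO of partner A at B3LYP-D3(BJ)/def2-SVP, 5.5 eV. Between the two molecules at the saddle point, partner A has given up 0.13 e of charge at the transition state, and partner B has taken up 0.13 e of charge at the transition state. For the climb itself, the calculation arrives at a barrier that comes to 25.4 kcal/mol above the separated molecules, in electronic energy at ωB97X-D/def2-TZVP//B3LYP-D3(BJ)/def2-SVP in the gas phase. The blind forecast of 28.0 kcal/mol for the barrier in electronic energy above the separated molecules at ωB97X-D/def2-TZVP//B3LYP-D3(BJ)/def2-SVP in the gas phase turned out 2.6 kcal/mol too high.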